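What could the forecaster see, and what was hidden from it? It saw the two drawn structures, the bonds that change, and the questions put to it. It saw no number of any kind.

The starting molecule is `C[c:6]1o[c:4](N)[cH:7][cH:9]1`, a five-membered ring of four carbons and one oxygen. C4 carries the amino group, C6 carries the methyl group, and both carbons are joined to the ring oxygen. The end point is `C[C:6]12O[C:4]1(N)[CH:7]=[CH:9]2`. The drawing shows what has to happen: C4-C6 forms across the ring. That bond closes a three-membered ring with the oxygen, and on its other side a four-membered ring that holds C7 and C9. As drawn, C4-C7 drops to a single bond, C7-C9 rises to a double bond, and C6-C9 drops to a single bond.

How would someone reason from that alone? The forecaster reasoned that the delocalized ring is given up while a tightly folded bicycle is built. It expected both costs to push the product high above the starting ring. From that it inferred that the transition state would look like the product, and that the new bond would be formed to a good extent there. It therefore guessed a C4-C6 separation lying closer to the product value than to the starting value. The forecaster thought that the amino and methyl groups would shift the energies only slightly. It expected a very high barrier on these grounds.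

What has to be known before any of this can be weighed? The geometry of the saddle point comes before everything else. The calculation gives a C4-C6 distance of 1.82 Å at the transition state, and the same pair ends at a C4-C6 distance of 1.47 Å at the product end of the path. The saddle point carries a single imaginary frequency of 565i cm-1.

How far has the bonding itself moved? A distance alone leaves that open, and a definition is needed: by bond order is meant the Wiberg bond order in the IAO basis, by charge the IAO charge, at B3LYP-D3(BJ)/def2-SVP. With that settled, the calculation gives a C4-C6 bond order of 0.40 at the transition state, and C4-C6 has made 38% of its change in bond order. Around the four-carbon side it gives a C4-C7 bond order of 0.97, a C7-C9 bond order of 1.62 and a C6-C9 bond order of 1.20. As for the course of events, along the path the bonds change in one stage.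

Do the two carbons that join carry like charges? At the start the calculation puts 0.28 e on C4 at the reactant end of the path and 0.15 e on C6. At the saddle point it puts 0.44 e on C4 at the transition state and 0.01 e on C6.

Now the energies, and with them the question of what they are counted from: what follows is electronic energy at ωB97M-V/def2-TZVP on geometries from B3LYP-D3(BJ)/def2-SVP in the gas phase wherever nothing else is named, with each barrier counted from the minimum at the reactant end of the path. How high does the bicycle lie? The calculation gives a reaction energy of 65.4 kcal/mol in electronic energy between the minima at the two ends of the path at ωB97M-V/def2-TZVP//B3LYP-D3(BJ)/def2-SVP in the gas phase. How high is the pass? It gives a barrier of 89.5 kcal/mol in electronic energy above the minimum at the reactant end of the path at ωB97M-V/def2-TZVP//B3LYP-D3(BJ)/def2-SVP in the gas phase.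

The guesses can then be taken one at a time. On the length of the new bond: the blind forecast of 1.90 Å for C4-C6 at the transition state came out 0.08 Å too long, which counts as a hit. On the place of the saddle point along the path: the blind forecast that the transition state would be late does not hold: this is an early transition state. On the height of the pass: the blind forecast of 68.0 kcal/mol for the barrier in electronic energy above the minimum at the reactant end of the path at ωB97M-V/def2-TZVP//B3LYP-D3(BJ)/def2-SVP in the gas phase came out 21.5 kcal/mol too low.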